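The question is which atoms join in the step `COC(=O)[C:3]#[N+:8][N-:5]C.COC[C:4]#[N:9]>>COC[c:4]1[n:5](C)[n:8][c:3](C(=O)OC)[n:9]1`, and what the calculation says of it. C3 of the left-hand reactant carries a methyl ester group, attached through its carbonyl carbon, and N5 carries a methyl group. C4 of the nitrile carries a methoxymethyl group, whose methylene stands next to C4. N8 and N9 carry no group.

The step drawn here, read from left to right, is a 1,3-dipolar cycloaddition of a nitrile imine to a nitrile.

In `C[N-:5][N+:8]#[C:3]C(=O)OC` the chain runs C3, N8, N5: C3-N8 is drawn as a triple bond, N8 has a formal plus charge and N5 a formal minus charge. In `COC[C:4]#[N:9]` the neutral nitrile has N9-C4 drawn as a triple bond. On the product side stands one molecule, `COC[c:4]1[n:9][c:3](C(=O)OC)[n:8][n:5]1C`, with a five-membered ring of three nitrogens and two carbons. Two bonds form: C3-N9 joins the ester-bearing carbon to the nitrile nitrogen, and N5-C4 joins the methyl-bearing nitrogen to the nitrile carbon. The ring runs C4, N5, N8, C3, N9 and back to C4. No bond is gone from the drawing: C3-N8 and N9-C4, triple bonds in the reactants, are ring bonds in the product, and N8-N5 is a ring bond too. The formal charges of N8 and N5 are absent from the product.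

Reaction energies are differences between the separate, relaxed molecules of the two sides; one set of geometries, optimised at B3LYP-D3(BJ)/def2-SVP, serves both levels; electronic energies in the gas phase are used throughout. At B3LYP-D3(BJ)/def2-SVP this step's reaction energy is -85.6 kcal/mol; at ωB97M-V/def2-TZVP it is -87.4 kcal/mol: the reaction energy shifts by -1.8 kcal/mol. Among the 63 steps counted for this class, shifts run from -3.8 kcal/mol to -0.7 kcal/mol in eight cases of ten, with a median of -1.9 kcal/mol; this step is among those counted and lies inside that span. As to a further step of the class, its reaction energy at B3LYP-D3(BJ)/def2-SVP less 1.9 kcal/mol stands for the one at ωB97M-V/def2-TZVP, usually to within 1.9 kcal/mol, as far as that span reaches from the median; the margin is on the shift between the two levels alone, not on how accurate either level is. On this step: -85.6 kcal/mol less 1.9 kcal/mol gives -87.5 kcal/mol; the calculation at ωB97M-V/def2-TZVP has -87.4 kcal/mol; the difference, 0.1 kcal/mol, is inside the margin.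

How often such an estimate holds was counted on some computed cases of the class; for further cases it may hold less often.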